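The forecaster could see the structures and the bonds that change, and it could see no number of the calculation. The step as drawn is `[CH:9]#[N+:4][S-:1].CN(C)C(=O)[CH:8]=[C:6](C)C>>CN(C)C(=O)[C@@H:8]1[S:1][N:4]=[CH:9][C:6]1(C)C`. As drawn, from left to right, this step is a 1,3-dipolar cycloaddition of a nitrile sulfide to an alkene. Partner A is `[CH:9]#[N+:4][S-:1]`, which bears S1, N4 and C9, and partner B is `C[C:6](C)=[CH:8]C(=O)N(C)C`, which bears C6 and C8. In partner B, C8 carries the dimethylamide group and C6 carries two methyl groups. Two bonds form, C9-C6 and S1-C8, while C9-N4 drops from a triple to a double bond and C6-C8 drops to a single bond. The product holds a five-membered ring. That much can be read off the drawing. A drawing does not give the height of the climb, the lengths of the new bonds at the saddle point, or the place of that point on the path.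

On each of these questions the forecaster had to reason from the structures alone. The forecaster reasoned that the amide group would activate the alkene toward partner A. It reasoned that the two methyl groups on C6 would work against this activation. The forecaster concluded that the barrier should stand somewhat above that of an activated alkene lacking those methyl groups. The forecaster reasoned that sulfur would form long partial bonds. The forecaster expected S1-C8 to be the longer contact at the saddle point. The forecaster thought that C9-C6 should be somewhat less advanced because C6 carries the methyl groups. The forecaster pictured a central transition state, neither clearly early nor late.

What has to be known first is the height of the climb, and whether that height stays put when the method changes. Before any figure can mean something, its terms need fixing: barriers are counted from the separated molecules; unless something else is named they are given in electronic energy, in the gas phase, at ωB97M-V/def2-TZVP//B3LYP-D3(BJ)/def2-SVP. Keeping the structures of the saddle point and of the minima on both sides as B3LYP-D3(BJ)/def2-SVP gave them, the barrier in electronic energy above the separated molecules in the gas phase is 4.6 kcal/mol at B3LYP-D3(BJ)/def2-SVP, 4.9 kcal/mol at B3LYP-D3(BJ)/6-31G(d), 9.5 kcal/mol at M06-2X/6-311+G(d,p), 9.4 kcal/mol at ωB97X-D/def2-SVP and 10.2 kcal/mol at ωB97M-V/def2-TZVP. The blind forecast of 13.0 kcal/mol for the barrier in electronic energy above the separated molecules at ωB97M-V/def2-TZVP//B3LYP-D3(BJ)/def2-SVP in the gas phase lies 2.8 kcal/mol over the calculated value.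

How much energy does the whole step give up? The calculation arrives at a reaction energy of -49.3 kcal/mol in electronic energy between the separate, relaxed molecules of the two sides at ωB97M-V/def2-TZVP//B3LYP-D3(BJ)/def2-SVP in the gas phase. Is there an intermediate to reckon with on the way there? The path runs in one stage.

What, then, does the climb consist of? Each partner has to be bent into its saddle-point geometry, and that has a price. The electronic distortion energy of partner B at B3LYP-D3(BJ)/def2-SVP in the gas phase, 7.8 kcal/mol, is smaller than that of partner A, 13.9 kcal/mol. Opposite that price stands an electronic interaction energy of -17.0 kcal/mol between the two distorted partners at the transition state at B3LYP-D3(BJ)/def2-SVP in the gas phase.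

Which pairing of frontier orbitals lies closer? The gap from the HOMO of partner A to the LUMO of partner B at B3LYP-D3(BJ)/def2-SVP, 5.5 eV, and the gap from the HOMO of partner B to the LUMO of partner A at B3LYP-D3(BJ)/def2-SVP, 5.7 eV, are about the same.

Next comes the geometry, and a sceptic wants each new bond taken separately. Where does the carbon end of partner A stand relative to C6? The optimised saddle point has a C9-C6 distance of 2.14 Å at the transition state. The forecast of 2.25 Å for C9-C6 is 0.11 Å longer than the calculated value and counts as a hit.

The sulfur end needs the same question. Here the structure shows an S1-C8 distance of 2.90 Å. The forecast of 2.55 Å for S1-C8 is 0.35 Å shorter than the calculated value. For scale, the finished ring has a C9-C6 distance of 1.53 Å at the product end of the path and an S1-C8 distance of 1.87 Å.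

Distances alone cannot compare a bond to sulfur with a bond between carbons, so a second measure is needed. By bond order is meant the Wiberg bond order in the IAO basis, by charge the IAO charge, at B3LYP-D3(BJ)/def2-SVP. The two new contacts carry C9-C6 with a bond order of 0.32 at the transition state and S1-C8 with a bond order of 0.21. The two bonds already present stand at C9-N4 with a bond order of 2.22 and C6-C8 with a bond order of 1.52.

Has charge passed between the partners by this point? The saddle point carries a net charge of 0.01 e on partner A at the transition state and a net charge of -0.01 e on partner B at the transition state.

That leaves the place of the saddle point on the path, and for this each new bond must be measured against its own end point. C9-C6 has covered 33% of the way to its product bond order at the transition state, and S1-C8 has covered 23% of the way to its product bond order. The forecaster's guess that C9-C6 would be somewhat less advanced does not hold: that bond is ahead of S1-C8. On average the two forming bonds stand at 28% of their change in bond order. The blind forecast that the transition state would be central does not hold: the saddle point is early.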